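At the reactant end of the path stand two molecules, the ylide `[CH2-]/[N+](C)=C/C(C)=O` and the alkyne `C#Cc1cccnc1`, and the step, with its reacting atoms labelled, runs `C/[N+:4]([CH2-:7])=[CH:6]\[C:8](C)=O.c1cncc([C:2]#[CH:1])c1>>C[N:4]1[CH2:7][CH:1]=[C:2](c2cccnc2)[C@@H:6]1[C:8](C)=O`. As drawn, from left to right, this step is a 1,3-dipolar cycloaddition of an azomethine ylide to an alkyne.

In the ylide, N4 bears a methyl group and the formal positive charge. It is joined to C7, a methylene end with the formal negative charge, and to C6, a carbon with one hydrogen that carries the acetyl group through C8. In the alkyne, C1 is the terminal carbon with its hydrogen, and C2 carries the pyridine ring. Comparing the two sides of the arrow, the drawing demands two new bonds, C7-C1 and C6-C2, and none breaks. C2-C1 is drawn triple on the left and double on the right, and N4-C6 double on the left and single on the right. C7 is joined to C1 and C6 to C2, so a ring closes through N4. The product `CC(=O)[C@H]1C(c2cccnc2)=CCN1C` holds a five-membered ring with one nitrogen, the methyl group on that nitrogen, the pyridine ring on a carbon of the ring's double bond and the acetyl group on the neighbouring ring carbon.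

What the drawing leaves open is the height of the barrier, the place of the transition state and the order in which the two bonds change. Two conventions apply to the path. Barriers are counted from the complex of the two partners; unless something else is named they are given in electronic energy, in the gas phase, at B3LYP-D3(BJ)/def2-SVP. The bond orders are of Wiberg's kind, in the IAO basis and the charges are IAO charges.

The pairs to look at are C7 with C1 and C6 with C2: at 2% of the stretch of the path in which the bonds change the electronic energy at B3LYP-D3(BJ)/def2-SVP in the gas phase is 3.1 kcal/mol above the complex of the two partners, with C6-C2 at 2.91 Å (bond order 0.05), C7-C1 at 2.63 Å (0.08). Where does the transition state lie? The transition state is reached at 23% of the stretch of the path in which the bonds change. How high is it? The climb to it is a barrier in electronic energy above the complex of the two partners at B3LYP-D3(BJ)/def2-SVP in the gas phase that comes to 6.0 kcal/mol. Beside that figure stands a barrier in electronic energy above the complex of the two partners at ωB97M-V/def2-TZVP//B3LYP-D3(BJ)/def2-SVP in the gas phase that comes to 9.1 kcal/mol. At the transition state, the carbonyl group at C8 is turned s-cis to the reacting N4-C6 double bond.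

Is this transition state early or late? Early or late is judged here by the bond orders: on average the two forming bonds have come 21% of their way at the transition state (early under 40%, late over 60%), which makes it early; the place on the way, in per cent of the stretch, is a second measure. Which of the two new bonds has come further at the transition state? At the transition state, C6-C2 is less advanced than C7-C1. Do the two bonds change together or one after the other? Along the path C7-C1 changes before C6-C2. Along the stretch, C7-C1 is half changed at 34% of the stretch of the path in which the bonds change, while C6-C2 is half changed at 67% of that stretch. Along the path the bonds change in one stage.

Again the pairs C7 with C1 and C6 with C2 are the ones to look at: at 97% of the stretch of the path in which the bonds change the electronic energy at B3LYP-D3(BJ)/def2-SVP in the gas phase is 44.1 kcal/mol below the complex of the two partners, with C6-C2 at 1.64 Å (bond order 0.89), C7-C1 at 1.53 Å (1.00). From the point at 97% of that stretch the energy has 15.9 kcal/mol yet to fall to the minimum at the product end of the path. The step as a whole has a reaction energy in electronic energy between the minima at the two ends of the path at B3LYP-D3(BJ)/def2-SVP in the gas phase that comes to -60.0 kcal/mol.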